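Student: What does this step do to its two molecules, and how high is its barrier?

Tutor: Let us begin with the groups at the reacting atoms, in the reaction as drawn: `C=C(O)[O:2][CH2:6]N.C[CH3:9]>>C=C(O)[OH:2].C[CH2:9][CH2:6]N`. A class here gathers steps in which the same bonds change; in this step a carbon-carbon bond forms, a hydrogen-oxygen bond forms, a carbon-hydrogen bond breaks and a carbon-oxygen bond breaks; its fellow members are steps that start from two molecules, from a public data set, recomputed here. Of a structure only the changing bonds, and which of them have an atom in common, decide on membership; 10 non-hydrogen atoms is the largest member's size.

Take the larger partner first, `C=C(O)[O:2][CH2:6]N`. Its oxygen O2 has two carbon neighbours. One is C6, a methylene carbon that also bears an amino group. The other is an unlabelled carbon that carries a hydroxyl group and is double-bonded to a terminal methylene. The other partner is ethane, `C[CH3:9]`. Its carbon C9 bears a methyl group, two unnamed hydrogens and the hydrogen H9.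

Now the bonds. C6-O2 breaks, which parts the aminomethyl unit from the oxygen. C9-H9 breaks, which takes H9 off the ethane carbon. At the saddle point the reacting atoms O2, C6, C9 and H9 form a ring of four atoms. The new bond C6-C9 gives the amine `C[CH2:9][CH2:6]N`, where C6 bears the amino group and C9 and where C9 bears the methyl group and C6. The new bond O2-H9 makes O2 a hydroxyl oxygen, and the other product, `C=C(O)O`, has two hydroxyl groups on one carbon.

In this class two molecules meet at the saddle point; level, geometries and harmonic frequencies: B3LYP-D3(BJ)/def2-SVP; ideal gases, 298.15 K, 1 atm each; barriers count from the separated molecules. To reach a free energy of activation the electronic barrier is corrected for zero-point energy, for thermal enthalpy and, through minus the temperature times its change, for entropy. This step's barrier: 60.2 kcal/mol in electronic energy, 65.9 kcal/mol in free energy; the correction is +5.7 kcal/mol. +8.9 kcal/mol is the entropy term by itself: where two molecules moved and turned freely, one unit does so at the saddle point, and the rest has become vibration. Over 71 counted steps of the class: a median correction of +8.2 kcal/mol, +6.4 kcal/mol to +9.4 kcal/mol for four in five; this step's correction lies under that range. With only the electronic barrier of a further step in hand: add 8.2 kcal/mol, keep 1.8 kcal/mol as margin; at least four of five counted steps lay inside. For this step the sum is 68.4 kcal/mol, the computed barrier 65.9 kcal/mol: a gap of 2.5 kcal/mol, outside the margin.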